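Take the drawing first: `C1CC1[N+:3](=[CH2:9])[O-:4].c1coc([C:6]#[N:7])n1>>c1coc([C:6]2=[N:7][CH2:9][N:3](C3CC3)[O:4]2)n1`. N3 carries a cyclopropyl group and a formal positive charge, O4 carries the negative charge, and C9 is a methylene end. On the other molecule the cyano group, C6 and N7, hangs on a ring carbon. That ring has five members, one oxygen and one nitrogen among them, and the carbon with the cyano group stands between those two.

As drawn, from left to right, this step is a 1,3-dipolar cycloaddition of a nitrone to a nitrile.

Partner A is `[CH2:9]=[N+:3]([O-:4])C1CC1`, which bears N3, O4 and C9, and partner B is `[N:7]#[C:6]c1ncco1`, which bears C6 and N7. Two bonds have to form: C9-N7 and O4-C6. The new ring runs C6, N7, C9, N3, O4 and back to C6. N7-C6 drops to a double bond, and C9-N3 drops to a single bond. That leaves plain questions for a chemist looking at the page. How long are the two new bonds at the saddle point? Which partner gives electrons? What does it cost to bend each partner into shape, and where does the step end?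

With its reacting atoms in a ring of five, the optimised structure has C9-N7 at 1.97 Å and O4-C6 at 1.90 Å at the transition state. The finished ring has C9-N7 measuring 1.46 Å at the product end of the path and O4-C6 measuring 1.37 Å. Charges are IAO charges and bond orders are Wiberg bond orders in the IAO basis. How far has each new bond come? C9-N7 has covered 43% of the way to its product bond order at the transition state, and O4-C6 has covered 39% of the way to its product bond order. C9-N7 and O4-C6 are about equally far along at the transition state. For the two old multiple bonds the structure shows a bond order of 1.37 for C9-N3 at the transition state and a bond order of 2.39 for N7-C6. Where does this point lie on the path? The saddle point is central, and along the path the bonds change in one stage.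

Now for the energies: the level is B3LYP-D3(BJ)/def2-SVP in the gas phase and the energies are given in electronic energy, unless something else is named; a barrier is counted from the separated molecules. On the electrons, partner A has given up 0.10 e of charge at the transition state, and partner B has taken up 0.10 e of charge at the transition state. The orbitals of the two partners come next: the gap from the HOMO of partner B to the LUMO of partner A, 7.0 eV, is larger than the gap from the HOMO of partner A to the LUMO of partner B, 4.1 eV. And the price of bending them, set against what they get back? In the calculation, the 21.0 kcal/mol of electronic energy to distort partner A, the 10.4 kcal/mol of electronic energy to distort partner B and the electronic interaction energy of -21.9 kcal/mol between them add up to the barrier of 9.5 kcal/mol in electronic energy above the separated molecules at B3LYP-D3(BJ)/def2-SVP in the gas phase. Where does the step end? It ends, in the calculation, with a -28.8 kcal/mol reaction energy in electronic energy between the separate, relaxed molecules of the two sides at B3LYP-D3(BJ)/def2-SVP in the gas phase.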